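How high is the barrier for this step? We put the whole step on the board and read it from the left.

`[Rh+2:3]<-1<-2<-3<-4(<-[c]5([c-]4([c]3([c]2([c]15C)C)C)C)C)([O:5]C(=[O:2])C(C)(C)C)<-[n:6]1cccc(COc2c(C=O)nc(C)cc2)c1-c1[cH:4]cnn1C(C)C>>[Rh+2:3]<-1<-2<-3<-4<-5(<-[c]6(C)[c]4([c]1([c-]2([c]36C)C)C)C)([c:4]1c(-c2c(ccc[n:6]52)COc2c(nc(C)cc2)C=O)n(nc1)C(C)C)<-[O:5]=C(C(C)(C)C)[OH:2]`

In kind, the step is a metalation of an aromatic carbon by rhodium, with the proton passed to a bound carboxylate. We take all our numbers from one place. The origin of both energies and geometries is a neural network potential, OrbMol v2. Now we turn to the drawing itself. An arrow in the drawing marks a ligand atom that lends electrons to the metal, and neighbouring carbons with arrows are held side-on as one unit. At the start Rh3 bears pentamethylcyclopentadienyl and pivalate. A tert-butyl group sits on the carboxylate carbon between O5 and O2, with O5 on Rh3 and O2 as the carbonyl oxygen. N6, the nitrogen of a pyridine ring, also sits on Rh3. The ring carbon beside N6 carries a pyrazole ring with an isopropyl group on its nitrogen, and C4, bearing H4, is the pyrazole carbon next to that link. The next pyridine carbon carries an ether arm ending in a second pyridine with an aldehyde and a methyl group, and the labels stay away from that arm. In the drawing Rh3-C4 and H4-O2 form while C4-H4 breaks. In the end drawing, the pyridine and pyrazole rings hold Rh3 through N6 and C4 in one new ring, and the acid stays on Rh3 through O5.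

The drawing leaves us some questions. Where is C4 when the climb begins? At the start C4 touches Rh3, though the drawing shows no bond. What counts as the start of the climb? Opening the carboxylate chelate comes before this step and is not in the barrier. What charge do we carry on the board? The whole is a cation with one charge, computed without a counterion.

Now we ask about the shape. How does Rh3 meet C4? In the reactant form Rh3-C4 is 2.43 Å, at the transition state 2.17 Å, in the product form 2.04 Å. What happens to H4 between its two partners? In the reactant form C4-H4 is 1.08 Å, at the transition state 1.38 Å. H4-O2 runs from 1.25 Å at the saddle to 0.99 Å in the product form. Along what line does H4 travel? The angle C4-H4-O2 is 174° in the transition state. Do the other holds on the metal give way? In the reactant form Rh3-N6 is 2.13 Å, at the saddle point 2.12 Å, in the product form 2.12 Å. In the reactant form Rh3-O5 is 2.06 Å, at the saddle point 2.11 Å, in the product form 2.16 Å. What angle does the new ring set at Rh3? The angle N6-Rh3-C4 is 78° at the saddle point and 78° in the product form.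

We come to the energies, and first to where they come from. OrbMol v2 imitates ωB97M-V/def2-TZVPD, and a small network taught at this level on like steps corrected its electronic energies. Zero-point energy is left out of the electronic energies, while a hydrogen moves in this step. Gas-phase electronic energy is meant, measured from the first minimum. On that scale we arrive at a 12.3 kcal/mol barrier. The path was traced from one starting conformer. The second minimum sits 5.0 kcal/mol above the first.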